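Let us start with what is drawn on the board, `N#CC[N:8]=[N+:2]=[N-:9].CC(C)(C)O/[CH:5]=[CH:3]\C>>CC(C)(C)O[C@H:5]1[N:8](CC#N)[N:2]=[N:9][C@H:3]1C`. On the left, N8 carries a cyanomethyl group, N2 sits in the middle of the azide, and N9 is its bare terminal nitrogen. On the other partner, C5 bears a hydrogen and the oxygen of a tert-butoxy group, and C3 bears a hydrogen and a methyl group, cis to that oxygen across the double bond. We see two new bonds to draw, N8-C5 and N9-C3. C5-C3 drops to a single bond, N8-N2 drops to a single bond, and a ring of five atoms closes through N8, N2, N9, C3 and C5.

As drawn, from left to right, this step is a 1,3-dipolar cycloaddition of an azide to an alkene.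

From these structures one would expect a good electronic match. The forecaster reasoned that the tert-butoxy group should make the double bond electron-rich. It reasoned that the cyanomethyl group should lower the acceptor level of the azide. It expected this match to bring the barrier below that of a plain alkene with an alkyl azide. It expected some cost from the cis methyl and the tert-butoxy group as the ring closes, and it expected the azide to have to bend. The forecaster judged the overall step clearly favourable, since two pi bonds would go for two new single bonds. It expected the new ring and the eclipsing of neighbouring substituents to hold the energy release in check, and it expected the lost conjugation of the oxygen lone pair to trim the gain slightly.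

Let us fix our terms: the level is ωB97M-V/def2-TZVP//B3LYP-D3(BJ)/def2-SVP in the gas phase, the energies are given in electronic energy and a barrier is counted from the separated molecules, unless something else is named. For the saddle point, the calculation finds a 16.0 kcal/mol barrier at ωB97M-V/def2-TZVP//B3LYP-D3(BJ)/def2-SVP in the gas phase, in electronic energy, above the separated molecules. The blind forecast of 18.0 kcal/mol for the barrier in electronic energy above the separated molecules at ωB97M-V/def2-TZVP//B3LYP-D3(BJ)/def2-SVP in the gas phase came out 2.0 kcal/mol too high, which counts as a hit.

Now we walk through the kinds of energy for this same saddle point. Counting zero-point energy, we write down a 17.2 kcal/mol barrier at ωB97M-V/def2-TZVP//B3LYP-D3(BJ)/def2-SVP in the gas phase, in electronic energy with zero-point energy, above the separated molecules. The enthalpy of activation is the heat that must go in, at constant pressure, to take the separated molecules to the saddle point. Our next line on the board is a 16.6 kcal/mol barrier at ωB97M-V/def2-TZVP//B3LYP-D3(BJ)/def2-SVP in the gas phase, in enthalpy, above the separated molecules. Free energy comes next, and here we have a 30.9 kcal/mol barrier at ωB97M-V/def2-TZVP//B3LYP-D3(BJ)/def2-SVP in the gas phase, in free energy (harmonic, 1 atm), above the separated molecules. Treating the low modes apart, we arrive at a 31.4 kcal/mol barrier at ωB97M-V/def2-TZVP//B3LYP-D3(BJ)/def2-SVP in the gas phase, in free energy (low modes after Grimme, 1 atm), above the separated molecules. The standard state is our last change, and for harmonic modes we have a 29.0 kcal/mol barrier at ωB97M-V/def2-TZVP//B3LYP-D3(BJ)/def2-SVP in the gas phase, in free energy (harmonic, 1 M), above the separated molecules. With the low modes treated apart, we finish on a 29.5 kcal/mol barrier at ωB97M-V/def2-TZVP//B3LYP-D3(BJ)/def2-SVP in the gas phase, in free energy (low modes after Grimme, 1 M), above the separated molecules.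

Now we turn to where the step leads. The path closes with a -32.1 kcal/mol reaction energy at ωB97M-V/def2-TZVP//B3LYP-D3(BJ)/def2-SVP in the gas phase, in electronic energy, between the minima at the two ends of the path. We also note a -27.4 kcal/mol reaction energy at B3LYP-D3(BJ)/def2-SVP in the gas phase, in electronic energy, between the minima at the two ends of the path. The board then takes a -37.3 kcal/mol reaction energy at ωB97M-V/def2-TZVP//B3LYP-D3(BJ)/def2-SVP in the gas phase, in electronic energy, between the separate, relaxed molecules of the two sides. The blind forecast of -30.0 kcal/mol for the reaction energy in electronic energy between the separate, relaxed molecules of the two sides at ωB97M-V/def2-TZVP//B3LYP-D3(BJ)/def2-SVP in the gas phase came out 7.3 kcal/mol too high.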